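`CCC[CH2:7][OH:1].CC(C)[N:9]=[CH2:2]`

The reacting carbon of the alcohol, C7, carries a propyl chain, two hydrogens and the hydroxyl oxygen O1, and O1 carries H1; one of the hydrogens on C7 is named H7. The imine has an isopropyl group on its nitrogen N9, and its carbon C2 is a methylene end, with hydrogens alone beside the double bond to N9. These two molecules, butanol, a primary alcohol, and an imine of formaldehyde, stand on the left of `CCC[CH2:7][OH:1].CC(C)[N:9]=[CH2:2]>>CCC[CH:7]=[O:1].CC(C)[NH:9][CH3:2]`. The alcohol gives up one hydrogen from each end of C7-O1, and the imine takes one up at each end of C2-N9. H7 moves from carbon to carbon, as H7-C7 breaks and H7-C2 forms, and H1 moves from oxygen to nitrogen, as O1-H1 breaks and H1-N9 forms. Between the heavy atoms, C7-O1 rises to a double bond and C2-N9 drops to a single bond. The alcohol has become butanal, with one hydrogen now on C7, and the imine a secondary amine, with C2 now a methyl group and the former H1 on N9.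

We have computed 54 reactions of this reaction's class ourselves and counted them into a card (the numbers of one class's reactions, counted together); as drawn, each of them is an uncatalysed transfer of two hydrogens from an alcohol to an imine; these reactions all pair an alkanol, a primary alcohol, or a secondary alcohol with a methyl group on the carbinol carbon, with an imine of formaldehyde, an N-methyl aldimine of another aldehyde or an imine of acetone; each holds 7 to 11 non-hydrogen atoms in all. All energies here are electronic, at ωB97M-V/def2-TZVP//B3LYP-D3(BJ)/def2-SVP in the gas phase, and a barrier is measured from the separated molecules. On the card the middle eight tenths of the barriers run from 28.1 kcal/mol to 31.3 kcal/mol, around a median of 29.4 kcal/mol. Tried on its own members, each left out in turn, the median of the others misses the calculated barrier by 1.0 kcal/mol on the mean; 85% of these estimates lie within two kcal/mol. Made without this reaction, the estimate is 29.5 kcal/mol. This reaction's calculated barrier is 28.3 kcal/mol. That lies inside the span of the card's middle eight tenths. Estimate and calculation lie 1.2 kcal/mol apart, the estimate too high; on the mean the card errs by 1.0 kcal/mol, so this miss is about as large. At the saddle point, H7-C2 measures 1.51 Å to 1.54 Å in eight of ten of the card's reactions, 1.53 Å by the card's estimate and 1.54 Å in the calculation; H1-N9 measures 1.10 Å to 1.16 Å in eight of ten of the card's reactions, 1.14 Å by the card's estimate and 1.15 Å in the calculation; H7-C7 measures 1.26 Å to 1.29 Å in eight of ten of the card's reactions, 1.28 Å by the card's estimate and 1.27 Å in the calculation; O1-H1 measures 1.32 Å to 1.47 Å in eight of ten of the card's reactions, 1.38 Å by the card's estimate and 1.36 Å in the calculation.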